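`COC(=O)[CH:6]=[N+:8]=[N-:5].CC[C:9](C)=[S:1]`

The bonds to be made and changed, among C6, S1, N5, N8 and C9, are read from the labels of `COC(=O)[CH:6]=[N+:8]=[N-:5].CC[C:9](C)=[S:1]>>CC[C@:9]1(C)[N:5]=[N:8][C@@H:6](C(=O)OC)[S:1]1`. As drawn, from left to right, this step is a 1,3-dipolar cycloaddition of a diazo compound to a thiocarbonyl group. The diazo compound, `COC(=O)[CH:6]=[N+:8]=[N-:5]`, is methyl diazoacetate. Its carbon C6 carries one hydrogen and the methyl ester group, and a double bond joins C6 to N8, the central atom of a chain of three atoms. As drawn, N8 bears a formal positive charge and the terminal atom N5 a formal negative charge, and N8-N5 is a double bond. The thiocarbonyl compound, `CC[C:9](C)=[S:1]`, has S1 joined by a double bond to C9, and C9 carries one methyl group and one ethyl group. Neither molecule contains a ring. Two bonds form: C6-S1 joins the carbon end of the diazo chain to the sulfur, and N5-C9 joins the terminal nitrogen of that chain to the thiocarbonyl carbon. C6-N8 drops to a single bond, and S1-C9 drops to a single bond. N8-N5 is drawn as a double bond on both sides of the arrow, and the product as drawn carries no formal charge on N8 or N5. At the saddle point the reacting atoms form a ring of five atoms, and the ester carbonyl group is s-cis to the C6-N8 bond. The product, `CC[C@:9]1(C)[N:5]=[N:8][C@@H:6](C(=O)OC)[S:1]1`, holds a new five-membered ring of one sulfur, two nitrogens and two carbons. In it C6 bears hydrogen, the ester group, S1 and N8, while C9 bears the methyl group, the ethyl group, S1 and N5, and each of these two carbons is drawn as a stereocentre with a defined configuration. Both barriers are electronic energies in the gas phase, counted from the separated molecules, on geometries from B3LYP-D3(BJ)/def2-SVP. This step's barrier reads 13.6 kcal/mol at B3LYP/def2-SVP and 5.3 kcal/mol at B3LYP-D3(BJ)/def2-SVP, a move by -8.3 kcal/mol. That move has a median of -7.7 kcal/mol in its class (30 steps computed alike) and runs from -9.2 kcal/mol to -6.3 kcal/mol in eight of ten: this step lies inside that span. What to allow for on a next step of this class computed alike: 1.5 kcal/mol around the barrier at B3LYP/def2-SVP with the class's median added, as in eight of ten or more of these steps. This step's own sum, 5.9 kcal/mol, misses its barrier at B3LYP-D3(BJ)/def2-SVP by 0.6 kcal/mol: within the allowance; with nothing added the two barriers lie 8.3 kcal/mol apart; this step is itself among the 30 steps counted.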